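`CCC[C-:7]([C:2](C)=[CH2:4])[N+:6](C)=[CH2:3]>>CCC[C:7]1=[C:2](C)[CH2:4][CH2:3][N:6]1C`

`C[C:2](=[CH2:4])[C-:7](c1cccc(F)c1)[N+:6](C)=[CH2:3]>>C[C:2]1=[C:7](c2cccc(F)c2)[N:6](C)[CH2:3][CH2:4]1`

As drawn, from left to right, either reaction is a 1,5-electrocyclisation of a C-vinyl azomethine ylide.

One swap separates the two drawings: the group on C7 is a propyl chain in the propyl member and a 3-fluorophenyl ring in the 3-fluorophenyl member, attached through a ring carbon with the fluorine meta to that attachment. All else is shared. Each reactant is an open-chain ylide, neutral overall, with a formal minus on C7 and a formal plus on N6. N6 holds a methyl and a double bond to the methylene C3. C2 holds a methyl and a double bond to the methylene C4, and C7 links N6 to C2. In both members C3-C4 forms, joining the two methylene ends. No bond breaks. C7-C2 rises to a double bond, while N6-C3 and C2-C4 each drop to a single bond. The products carry no formal charges. C7 is neither end of the new bond: it stands between C2 and N6, each bonded to one end, and the varied group stays on it. Each product is a five-membered ring of one nitrogen and four carbons, with one carbon-carbon double bond in the ring. That double bond carries the varied group at one end and a methyl at the other, and the ring nitrogen keeps its methyl.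

At 1.0 kcal/mol or less a gap counts as too close to call; both levels use one set of geometries, optimised at B3LYP-D3(BJ)/def2-SVP; the kind of energy and the medium stay the same throughout: electronic energy, in the gas phase; for either member a barrier is the height above the reactant at its lowest located minimum.

The propyl member comes to a barrier of 8.8 kcal/mol at B3LYP-D3(BJ)/def2-SVP, the 3-fluorophenyl member to one of 11.0 kcal/mol, a gap of 2.2 kcal/mol with the propyl member as the lower.

The propyl member's barrier stands at 8.2 kcal/mol and the 3-fluorophenyl member's at 10.0 kcal/mol at ωB97M-V/def2-TZVP; the gap is 1.8 kcal/mol, and the lower barrier is the propyl member's.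

Between B3LYP-D3(BJ)/def2-SVP and ωB97M-V/def2-TZVP the two barriers move by -0.6 kcal/mol (the propyl member) and -1.0 kcal/mol (the 3-fluorophenyl member); with its sign, as the 3-fluorophenyl member's barrier less the propyl member's, the gap reads +2.2 kcal/mol and then +1.8 kcal/mol: a move of 0.4 kcal/mol.

Over 169 counted pairs, made of 127 reactions of this class, the sizes of the moves have these medians: 0.9 kcal/mol for a barrier, 0.4 kcal/mol for a gap; for eight of ten gaps the move is 0.9 kcal/mol or less; of the 86 pairs whose gap is called at B3LYP-D3(BJ)/def2-SVP, the order at ωB97M-V/def2-TZVP is the same in 70, the reverse in none and too close to call in 16; the class's count takes in this pair too.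

Turning to a further pair of the class, the gap at B3LYP-D3(BJ)/def2-SVP stands for the gap at ωB97M-V/def2-TZVP, give or take 0.9 kcal/mol in eight cases of ten; a single barrier is another matter: its median move, 0.9 kcal/mol, is at least twice the gap's, 0.4 kcal/mol; none of these numbers says how accurate either level is.

This pair's own move of the gap, 0.4 kcal/mol, lies within the 0.9 kcal/mol that covers eight cases of ten; the pair's order holds: the propyl member has the lower barrier at B3LYP-D3(BJ)/def2-SVP and at ωB97M-V/def2-TZVP.

How often such an estimate holds was counted on some computed cases of the class; for further cases it may hold less often.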